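`C1CC(CC)([N:8]2CCC3([C@H](c4ccc(F)cc4)CNC3=O)CC2)CCC1.[Cl:4][CH2:3]C(NC)=O`

Two bonds matter here: N8-C3 has to form and C3-Cl4 has to break, as you see in `C1CC(CC)([N:8]2CCC3([C@H](c4ccc(F)cc4)CNC3=O)CC2)CCC1.[Cl:4][CH2:3]C(NC)=O>>CCC1([N@+:8]2([CH2:3]C(=O)NC)CC[C@@]3(CC2)C(=O)NC[C@H]3c2ccc(F)cc2)CCCCC1.[Cl-:4]`. The drawing shows a halide displacement at carbon by a tertiary amine. What sits on the reacting atoms? N8 is a ring nitrogen with three carbon neighbours, and one of those neighbours is a ring carbon of the cyclohexane, which also bears an ethyl group. C3 is a methylene carbon, and it carries Cl4 and a carbonyl carbon whose amide nitrogen bears a methyl group. In the product, N8 has four carbon neighbours and a formal positive charge, and Cl4 stands alone as chloride. So what do you want to know about the picture in between? How stretched is C3-Cl4, how close has N8 come, do the three atoms stand in a line, and which partner gives up electrons?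

Take the reactant picture: it has C3-Cl4 measuring 1.79 Å at the start of the path. Turn to the transition state, and the calculation gives 2.09 Å for N8-C3 and 2.34 Å for C3-Cl4 in the transition structure. Are the three atoms in a line? The optimised structure shows N8-C3-Cl4 at 163° in the transition state. For the bonding, GFN2-xTB yielded both the charges and the Wiberg bond orders. How far has each bond changed? You find N8-C3 with a bond order of 0.36 at the saddle and C3-Cl4 with a bond order of 0.48. Which partner gives electrons? The substrate has given up charge at the saddle point, and the chloroacetamide has taken up charge at the transition state. On the product side, you read N8-C3 at 1.52 Å at the end of the path.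

How large is the barrier, then? OrbMol v2 (a neural network potential) gave structures and energies. Now the energy: gas-phase electronic energy is meant, counted from the two partners' complex, except where stated. The calculation gives a 35.0 kcal/mol barrier for this step. The path was traced from one starting conformer. The potential stands in for ωB97M-V with def2-TZVPD.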